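A forecaster working from the drawing alone had the structures, the bonds that change, the level and the medium, and it had no number of the calculation. The step as drawn is `C=CC[N:8]=[N+:3]=[N-:5].C[C:4]#[C:2]C(F)F>>C=CC[n:8]1[n:3][n:5][c:2](C(F)F)[c:4]1C`. The step drawn here, read from left to right, is a 1,3-dipolar cycloaddition of an azide to an alkyne. Here partner A is `C=CC[N:8]=[N+:3]=[N-:5]`, which bears N3, N5 and N8, and partner B is `C[C:4]#[C:2]C(F)F`, which bears C2 and C4. In the drawing, N8 carries the allyl group, C4 carries the methyl group and C2 carries the difluoromethyl group. N5 is the terminal nitrogen of the azide, and N3 stands between N5 and N8. The new bonds are N8-C4 and N5-C2, and they close a ring of five atoms that holds N8, N3, N5, C2 and C4. The terminal double bond of the allyl group is drawn alike on both sides.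

The forecaster reasoned that both linear fragments would have to bend considerably on the way to the transition state. It thought that the frontier orbital gap would not be small. The difluoromethyl group was thought to lower the alkyne orbitals and to help the contact with the terminal nitrogen. The methyl group should push electrons mildly the other way, and an internal alkyne should raise the barrier somewhat. The forecaster concluded that these effects would settle on one figure for the barrier above the encounter complex.

For the geometry, the forecaster mistook N5 for the nucleophilic end, which in an azide is the substituted nitrogen, here N8, and it reasoned that C2 would be the electron-poorer carbon. N5-C2 should therefore be somewhat more advanced at the transition state, and N8-C4 should lag slightly. The forecaster judged that N5-C2 would have the shorter of the two guessed lengths, and it assumed that N8-C4 would have the longer. The large energy release on forming the product ring should pull the saddle toward the reactant side. The need to bend both linear fragments should keep the saddle from being genuinely early. The forecaster concluded that the transition state would be central.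

The calculation locates a saddle with a single imaginary frequency of 393i cm-1, and the path has a single stage. For the energies, what follows is free energy (low modes after Grimme, 1 atm) at PBE0-D3(BJ)/def2-TZVP on geometries from B3LYP-D3(BJ)/def2-SVP in the gas phase wherever nothing else is named, with each barrier counted from the complex of the two partners. The step has a 21.9 kcal/mol barrier in free energy (low modes after Grimme, 1 atm) above the complex of the two partners at PBE0-D3(BJ)/def2-TZVP//B3LYP-D3(BJ)/def2-SVP in the gas phase. The blind forecast of 25.0 kcal/mol for the barrier in free energy (low modes after Grimme, 1 atm) above the complex of the two partners at PBE0-D3(BJ)/def2-TZVP//B3LYP-D3(BJ)/def2-SVP in the gas phase lies 3.1 kcal/mol over the calculated value. The same path has a reaction energy in free energy (low modes after Grimme, 1 atm) between the minima at the two ends of the path at PBE0-D3(BJ)/def2-TZVP//B3LYP-D3(BJ)/def2-SVP in the gas phase that comes to -70.3 kcal/mol.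

Next come the forming bonds. The optimised structure has N8-C4 measuring 2.21 Å at the transition state. The forecast of 2.25 Å for N8-C4 is 0.04 Å longer than the calculated value and counts as a hit. Its counterpart comes with N5-C2 measuring 2.17 Å. The forecast of 2.15 Å for N5-C2 is 0.02 Å shorter than the calculated value and counts as a hit. The finished ring has N8-C4 measuring 1.36 Å at the product end of the path and N5-C2 measuring 1.36 Å.

Charges are IAO charges and bond orders are Wiberg bond orders in the IAO basis, at B3LYP-D3(BJ)/def2-SVP. The forming bonds carry an N8-C4 bond order of 0.26 at the transition state and an N5-C2 bond order of 0.29. Inside the partners, the saddle has an N8-N3 bond order of 1.46, an N3-N5 bond order of 2.12 and a C4-C2 bond order of 2.47. N8-C4 makes up 41% of the stretching of the two forming bonds in the imaginary mode, and N5-C2 makes up 59% of the stretching of the two forming bonds in the imaginary mode.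

How far have the two new bonds come? N8-C4 has covered 21% of the way to its product bond order at the transition state, and N5-C2 has covered 22% of the way to its product bond order. On average the two forming bonds stand at 21% of their change in bond order, and N5-C2 and N8-C4 are about equally far along at the transition state. As to the look of the saddle, the blind forecast that the transition state would be central does not hold: the transition state is early.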